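Start with what sits at the reacting atoms, class, in this reaction as drawn: `COC(=O)[C:4]#[N+:1][S-:3].C/[CH:2]=[N:8]/c1ccccc1>>COC(=O)[C:4]1=[N:1][S:3][N:8](c2ccccc2)[C@@H:2]1C`. Which groups do you see? C4 carries a methyl ester group, C2 carries a methyl group and one hydrogen, and N8 carries a phenyl group. S3 stands at the end of its chain, and its only neighbour is N1.

As drawn, from left to right, this step is a 1,3-dipolar cycloaddition of a nitrile sulfide to an imine. This way round is one of two ways in which these two partners could add; calculation alone does not settle which way such partners take in an experiment.

What exactly are the two molecules on the left? One is the nitrile sulfide: a chain of C4, N1 and S3, with a triple bond C4-N1, a formal plus charge on N1 and a formal minus charge on S3. Its partner is the imine, with a double bond C2-N8.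

And on the right? You have one molecule, and it holds a five-membered ring of two carbons, two nitrogens and one sulfur. Walk round that ring and you meet C4, N1, S3, N8 and C2.

Which bonds are new? C4-C2 forms, joining the nitrile carbon to the imine carbon, and S3-N8 forms, joining the sulfur to the imine nitrogen. Which are gone? No pair of atoms comes apart in the drawing. C4-N1 is triple on the left and double on the right, and C2-N8 drops to a single bond. The formal charges on N1 and S3 are gone as well, and both atoms are neutral as drawn in the product. C2 is a stereocentre there, bonded to C4, N8, its methyl group and its hydrogen.

The geometries come from B3LYP-D3(BJ)/def2-SVP and stay the same at both levels; by reaction energy is meant the difference between the separate, relaxed molecules of the two sides; the comparison is of electronic energies in the gas phase. This step's reaction energy reads -36.0 kcal/mol at M06-2X/def2-TZVP and -40.7 kcal/mol at ωB97M-V/def2-TZVP: the reaction energy shifts by -4.7 kcal/mol. Among the 71 steps counted for this class, the median shift is -4.5 kcal/mol and eight of ten fall between -5.2 kcal/mol and -3.7 kcal/mol; this step, not one of those counted, lies inside that span. Given a further step of the class, its reaction energy at M06-2X/def2-TZVP less 4.5 kcal/mol stands for the one at ωB97M-V/def2-TZVP, give or take 0.8 kcal/mol, that span's farthest reach from its median; it is the shift's spread that the margin measures: how near either level comes to the true value is another matter. This step by the rule: -36.0 kcal/mol less 4.5 kcal/mol comes to -40.5 kcal/mol, against -40.7 kcal/mol at ωB97M-V/def2-TZVP; the two values lie 0.2 kcal/mol apart, inside the margin; if the 4.5 kcal/mol is left out, the gap comes to 4.7 kcal/mol.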